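`COC(=O)[CH:5]=[N+:7]=[N-:4].Fc1cccc(C[C:6]#[CH:1])c1`

The ring of atoms in which the bonds change has five members at the saddle point, C5, N7, N4, C1 and C6, in the step `COC(=O)[CH:5]=[N+:7]=[N-:4].Fc1cccc(C[C:6]#[CH:1])c1>>COC(=O)[C@@H:5]1[N:7]=[N:4][CH:1]=[C:6]1Cc1cccc(F)c1`. As drawn, from left to right, this step is a 1,3-dipolar cycloaddition of a diazo compound to an alkyne. The diazo compound `COC(=O)[CH:5]=[N+:7]=[N-:4]` carries its ester group on C5, and N4 is the end of its nitrogen chain. The alkyne `[CH:1]#[C:6]Cc1cccc(F)c1` has a hydrogen on C1, while C6 bears the methylene link to the fluorinated benzene ring. Two bonds form, C5-C6 and N4-C1, and the product `COC(=O)[C@@H:5]1[N:7]=[N:4][CH:1]=[C:6]1Cc1cccc(F)c1` contains both. C5-N7 drops to a single bond. C6-C1, drawn as a triple bond in the alkyne, is a double bond in the product.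

The saddle point and the minima on both sides were optimised at B3LYP-D3(BJ)/def2-SVP, and every other level discussed here is a single point on those geometries. Two questions are open. How high does this saddle point stand above its starting minimum, and what energy separates the minima at the two ends of the path? A third belongs to a review: how far do these two numbers differ from level to level?

For the energies, energies are given in electronic energy at B3LYP-D3(BJ)/def2-SVP in the gas phase and a barrier is counted from the complex of the two partners, unless something else is named. The optimised structures yield a barrier that comes to 22.5 kcal/mol above the complex of the two partners, in electronic energy at B3LYP-D3(BJ)/def2-SVP in the gas phase. The step also carries a -38.0 kcal/mol reaction energy between the minima at the two ends of the path, in electronic energy at B3LYP-D3(BJ)/def2-SVP in the gas phase.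

The discussion now keeps the functional of the optimisation and exchanges the basis set. One single point yields a barrier that comes to 21.1 kcal/mol above the complex of the two partners, in electronic energy at B3LYP-D3(BJ)/6-31G(d)//B3LYP-D3(BJ)/def2-SVP in the gas phase. Beside it stands a -41.7 kcal/mol reaction energy between the minima at the two ends of the path, in electronic energy at B3LYP-D3(BJ)/6-31G(d)//B3LYP-D3(BJ)/def2-SVP in the gas phase. Set against B3LYP-D3(BJ)/def2-SVP, B3LYP-D3(BJ)/6-31G(d)//B3LYP-D3(BJ)/def2-SVP lowers the barrier, counted from the complex of the two partners, by 1.4 kcal/mol; both barriers are in electronic energy in the gas phase. The second basis set in this series brings a barrier that comes to 24.2 kcal/mol above the complex of the two partners, in electronic energy at B3LYP-D3(BJ)/def2-TZVP//B3LYP-D3(BJ)/def2-SVP in the gas phase. With it comes a -34.0 kcal/mol reaction energy between the minima at the two ends of the path, in electronic energy at B3LYP-D3(BJ)/def2-TZVP//B3LYP-D3(BJ)/def2-SVP in the gas phase. Set against B3LYP-D3(BJ)/def2-SVP, B3LYP-D3(BJ)/def2-TZVP//B3LYP-D3(BJ)/def2-SVP raises the barrier, counted from the complex of the two partners, by 1.7 kcal/mol; both barriers are in electronic energy in the gas phase.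

What happens with another functional, taken with those two basis sets in turn? The answer for the first basis set is a barrier that comes to 24.8 kcal/mol above the complex of the two partners, in electronic energy at M06-2X/6-31G(d)//B3LYP-D3(BJ)/def2-SVP in the gas phase. Its companion is a -43.1 kcal/mol reaction energy between the minima at the two ends of the path, in electronic energy at M06-2X/6-31G(d)//B3LYP-D3(BJ)/def2-SVP in the gas phase. Set against B3LYP-D3(BJ)/def2-SVP, M06-2X/6-31G(d)//B3LYP-D3(BJ)/def2-SVP raises the barrier, counted from the complex of the two partners, by 2.3 kcal/mol; both barriers are in electronic energy in the gas phase. The second basis set brings a barrier that comes to 27.9 kcal/mol above the complex of the two partners, in electronic energy at M06-2X/def2-TZVP//B3LYP-D3(BJ)/def2-SVP in the gas phase. Alongside stands a -35.9 kcal/mol reaction energy between the minima at the two ends of the path, in electronic energy at M06-2X/def2-TZVP//B3LYP-D3(BJ)/def2-SVP in the gas phase. Set against B3LYP-D3(BJ)/def2-SVP, M06-2X/def2-TZVP//B3LYP-D3(BJ)/def2-SVP raises the barrier, counted from the complex of the two partners, by 5.4 kcal/mol; both barriers are in electronic energy in the gas phase.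

One further functional remains, taken with the basis set of the optimisation. This single point yields a barrier that comes to 21.4 kcal/mol above the complex of the two partners, in electronic energy at PBE0-D3(BJ)/def2-SVP//B3LYP-D3(BJ)/def2-SVP in the gas phase. The ends of the path are separated by a -47.1 kcal/mol reaction energy between the minima at the two ends of the path, in electronic energy at PBE0-D3(BJ)/def2-SVP//B3LYP-D3(BJ)/def2-SVP in the gas phase. Set against B3LYP-D3(BJ)/def2-SVP, PBE0-D3(BJ)/def2-SVP//B3LYP-D3(BJ)/def2-SVP lowers the barrier, counted from the complex of the two partners, by 1.1 kcal/mol; both barriers are in electronic energy in the gas phase.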